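In `C[C@H:5](Oc1ccccc1)/[CH:3]=[CH:6]\[CH:1]=[CH2:2]>>C/[C:5](Oc1ccccc1)=[CH:3]\[CH:6]=[CH:1]/[CH3:2]`, the bond to be made is H5-C2 and the bond to be broken is H5-C5. As drawn, from left to right, this step is a [1,5]-sigmatropic hydrogen shift.

What is the starting molecule? It is an open-chain ether in which a phenoxy group is joined through its oxygen to C5. C5 is a stereocentre with four different partners: that oxygen, a methyl group, H5 and C3.

What does the chain carry beyond C5? Four further carbons, C3, C6, C1 and C2, make up a conjugated diene. Its double bonds lie between C3 and C6 and between C1 and C2, and a single bond joins C6 to C1. C3, C6 and C1 each bear one hydrogen, and C2 is a terminal methylene carbon with two. The double bond between C3 and C6 is drawn cis: C5 and C1 stand on the same side of it.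

Where does H5 begin and where does it end? H5 is the one hydrogen on C5. C5 and C2 are the two ends of a run of five carbons, and H5 passes from one end of that run to the other.

What is new in the product? C2 is now a methyl carbon that carries the former H5. C5-C3 rises to a double bond and C6-C1 rises to a double bond, while C3-C6 drops to a single bond and C1-C2 drops to a single bond. C5 loses its stereocentre and keeps its methyl group and phenoxy oxygen, so the product is an enol ether. At the double bond between C5 and C3, C6 stands on the side of the methyl group; at the double bond between C6 and C1, C3 and C2 share a side.

In this class one molecule passes through the saddle point; level, geometries and harmonic frequencies: B3LYP-D3(BJ)/def2-SVP, gas phase; both barriers count from the reactant at its lowest located minimum. Added here is the change in zero-point energy, the energy that a molecule's vibrations keep even at absolute zero. A correction of -3.1 kcal/mol leads from 33.1 kcal/mol in electronic energy to 30.0 kcal/mol with zero-point energy. 610 reactions of the class are counted: their median correction is -3.0 kcal/mol, and four of five run from -3.5 kcal/mol to -2.4 kcal/mol. Among these reactions a correction of -3.0 kcal/mol brought the electronic barrier to the one with zero-point energy, within a margin of 0.6 kcal/mol, in at least four cases in five. Here: 33.1 kcal/mol less 3.0 kcal/mol leaves 30.1 kcal/mol, against 30.0 kcal/mol computed: 0.1 kcal/mol apart, inside the margin.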